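Which bonds have to be made and broken in `[H]/N=[C:5](/[C:6](=C)[CH:3]=C)[N:2](C)O>>C=[CH:3][N:2](C)O.C=[C:6]=[C:5]=N`? Sorted by what happens to the bonds, this step stands with steps that start from one molecule, from two public data sets, recomputed alike, in which likewise a carbon-nitrogen bond forms, a carbon-carbon bond breaks, a carbon-nitrogen bond breaks and a carbon-carbon single bond becomes a double bond. In the steps of one class the same bonds change and the same ones share an atom; the members have at most 10 non-hydrogen atoms. Name them by their labels, and you have the whole change: N2-C3 forms, C6-C3 breaks, N2-C5 breaks, and C5-C6 rises to a double bond. What do you start from? You start from one open-chain molecule. C5 has three partners: a nitrogen bearing one hydrogen, joined by a double bond, then N2 and C6, each joined by a single bond. Besides C5, N2 bears a methyl group and a hydroxyl group. C6 carries a double bond to a methylene end and a single bond to C3. C3 bears one hydrogen and a double bond to a second methylene end. And what comes out? You get two molecules. In one, a vinyl group stands on N2 through the new bond N2-C3. In the other, an unbroken run of double bonds stretches from the methylene end on C6 through C5 to the nitrogen. What shape do the reacting atoms take at the saddle point? N2, C3, C6 and C5 form a ring of four atoms there. Geometries from B3LYP-D3(BJ)/def2-SVP; on them electronic energies in the gas phase, barriers from the minimum at the reactant end of the path. The barrier of this step: 89.3 kcal/mol at M06-2X/def2-TZVP; 90.8 kcal/mol at ωB97M-V/def2-TZVP; the move, +1.5 kcal/mol. Eight of ten of the 419 steps of its class computed alike show a move between -1.2 kcal/mol and +1.2 kcal/mol, with a median of +0.1 kcal/mol: this step lies over the upper end of that span. In the median the class hardly moves, by +0.1 kcal/mol: what matters is the allowance; for a next step of this class computed alike, add the class's median to its barrier at M06-2X/def2-TZVP and allow 1.3 kcal/mol either way for the barrier at ωB97M-V/def2-TZVP: of the steps counted, eight of ten or more bear that out. This step's own two misses: 1.5 kcal/mol with nothing added, 1.4 kcal/mol with the median added (89.4 kcal/mol against 90.8 kcal/mol); the second is outside the allowance. The 419 steps counted include this step.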